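What could the forecaster see? The structures, the bonds that change, the level, the medium, and what was asked. What could it not see? Any number from the calculation. I start from the same place, with the reaction as drawn: `CC(C)/[CH:7]=[S+:1]/[O-:6].N#Cc1cccc([C:3]#[CH:2])c1>>CC(C)[C@H:7]1[S:1][O:6][CH:2]=[C:3]1c1cccc(C#N)c1`. As drawn, from left to right, this step is a 1,3-dipolar cycloaddition of a sulfine (a thiocarbonyl oxide) to an alkyne. Partner A is `CC(C)/[CH:7]=[S+:1]/[O-:6]`, which bears S1, O6 and C7, and partner B is `[CH:2]#[C:3]c1cccc(C#N)c1`, which bears C2 and C3.

I read partner A first. C7 carries an isopropyl group and one hydrogen. It is doubly bonded to S1. S1 is drawn with a positive charge and carries O6, which is drawn with a negative charge. Now partner B. C2 is the terminal alkyne carbon and bears a hydrogen. C3 is the internal alkyne carbon and bears the benzene ring, and that ring has a cyano group meta to the alkyne.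

Next I read the change. Two bonds form: C7-C3 and O6-C2. C7-S1 drops to a single bond. C3-C2 goes from a triple bond to a double bond as drawn. The product ring holds C7, S1, O6, C2 and C3, which makes five atoms. C2 keeps its hydrogen. C3 keeps its aryl ring. C7 keeps the isopropyl group and its hydrogen, and it is drawn as a stereocentre in the product.

The forecaster reasoned that alkynes react less readily than alkenes. It thought that sulfines were modest dipoles. The cyano group should withdraw density and lower the alkyne's empty orbital, and that should bring the barrier down somewhat. The isopropyl group and the aryl group would meet across the forming C7-C3 bond, and that should add some cost. The forecaster inferred a barrier from these points. The forecaster expected C7-C3 to be the shorter contact at the transition state, since frontier-orbital overlap should be largest there. O6-C2 would stay the longer contact. The forecaster pictured an alkyne still largely intact and a ring still open. It concluded that the transition state would be central.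

I turn to the calculation and take the geometry one contact at a time. The path has a single stage. The optimised structure has C7-C3 at 2.40 Å at the transition state. The forecast of 2.20 Å for C7-C3 was 0.20 Å too short. Now I look at the carbon-oxygen contact, which stands as O6-C2 at 1.93 Å. The forecast of 2.35 Å for O6-C2 was 0.42 Å too long. Where do these contacts end up? The path closes with C7-C3 at 1.52 Å at the product end of the path and O6-C2 at 1.34 Å.

Now I want bond orders as well. Bond orders are Wiberg bond orders in the IAO basis and charges are IAO charges, at B3LYP-D3(BJ)/def2-SVP. The two new bonds carry a C7-C3 bond order of 0.26 at the transition state and an O6-C2 bond order of 0.41. The other three changing bonds show a C7-S1 bond order of 1.39, a C3-C2 bond order of 2.40 and an S1-O6 bond order of 1.10. How far have the new bonds come? C7-C3 has covered 26% of the way to its product bond order, and O6-C2 has covered 36% of the way to its product bond order. The two forming bonds have made 31% of their change in bond order on average. The blind forecast that the transition state would be central does not hold: this is an early transition state.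

Next I follow the charge. O6 goes from a charge of -0.79 e on O6 at the reactant end of the path to a charge of -0.65 e on O6 at the transition state. C2, its new neighbour, goes from a charge of -0.17 e on C2 at the reactant end of the path to a charge of -0.09 e on C2 at the transition state. Between the two molecules, partner A has given up 0.05 e of charge at the transition state, and partner B has taken up 0.05 e of charge at the transition state.

Only now do I need energies. Barriers are counted from the separated molecules; unless something else is named they are given in electronic energy with zero-point energy, in the gas phase, at ωB97M-V/def2-TZVP//B3LYP-D3(BJ)/def2-SVP. I begin with the whole step, which comes with a reaction energy in electronic energy with zero-point energy between the separate, relaxed molecules of the two sides at ωB97M-V/def2-TZVP//B3LYP-D3(BJ)/def2-SVP in the gas phase that comes to -48.5 kcal/mol. What does the climb cost each molecule, and what comes back? The 11.4 kcal/mol of electronic energy to distort partner A, the 9.9 kcal/mol of electronic energy to distort partner B and the electronic interaction energy of -12.2 kcal/mol between them add up to the barrier of 9.1 kcal/mol in electronic energy above the separated molecules at B3LYP-D3(BJ)/def2-SVP in the gas phase. Now a solvent enters. Going from the gas phase to the SMD (solvation model based on density) continuum model of acetonitrile at B3LYP-D3(BJ)/def2-SVP, in electronic energy, raises the barrier, counted from the separated molecules, by 3.2 kcal/mol. A second solvent comes next. Going from the gas phase to the SMD (solvation model based on density) continuum model of toluene at B3LYP-D3(BJ)/def2-SVP, in electronic energy, raises the barrier, counted from the separated molecules, by 2.2 kcal/mol. My last question is how high the barrier stands across the levels. Keeping the structures of the saddle point and of the minima on both sides as B3LYP-D3(BJ)/def2-SVP gave them, the barrier in electronic energy with zero-point energy above the separated molecules in the gas phase is 9.9 kcal/mol at B3LYP-D3(BJ)/def2-SVP, 10.3 kcal/mol at B3LYP-D3(BJ)/6-31G(d), 9.2 kcal/mol at PBE0-D3(BJ)/def2-SVP, 15.0 kcal/mol at ωB97X-D/def2-SVP and 21.5 kcal/mol at ωB97M-V/def2-TZVP. The blind forecast of 18.0 kcal/mol for the barrier in electronic energy with zero-point energy above the separated molecules at ωB97M-V/def2-TZVP//B3LYP-D3(BJ)/def2-SVP in the gas phase was 3.5 kcal/mol too low.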